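The forecaster could see the structures and the bonds that change, and it could see no number of the calculation. I write the step down: `C[C:2](=[O:3])[N:7](C)[Si:1](C)(C)C>>C/[C:2]([O:3][Si:1](C)(C)C)=[N:7]\C`.

The step drawn here, read from left to right, is a 1,3-shift of a silyl group from nitrogen to oxygen.

I read the drawing. C2 carries a methyl group, O3 and N7. N7 carries a methyl group as well. Si1 bears three methyl groups. On the left, Si1 sits on N7 and C2 is double-bonded to O3. On the right, Si1 sits on O3 and C2 is double-bonded to N7. So Si1-O3 forms and Si1-N7 breaks. N7-C2 rises to a double bond. C2-O3 drops to a single bond. That much is fixed by the drawing.

Now I follow the forecaster. The forecaster reasoned that silicon should readily expand its coordination. It pictured Si1 partly bound to both N7 and O3 at the transition state. The forecaster thought the nitrogen lone pair would make O3 nucleophilic enough to attack silicon. It expected the push from nitrogen to help expel the silyl group. The forecaster expected both silicon distances to be stretched beyond their normal single-bond values. It reasoned that the smaller oxygen should give the shorter of the two distances. The forecaster judged reactant and product comparable in stability, and it concluded that the transition state should sit roughly midway. The forecaster concluded with one barrier figure and one length for each of the two silicon bonds.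

That is the whole forecast. I turn to the calculation, one question at a time.

I take the breaking bond. The optimised reactant has an Si1-N7 distance of 1.81 Å at the reactant end of the path. Next comes an Si1-N7 distance of 2.05 Å at the transition state. The forecast of 2.05 Å for Si1-N7 came out exactly right, which counts as a hit.

Now the forming bond. The saddle point shows an Si1-O3 distance of 1.98 Å. The forecast of 1.95 Å for Si1-O3 came out 0.03 Å too short, which counts as a hit. The silicon ends on O3 with an Si1-O3 distance of 1.72 Å at the product end of the path.

Distances are settled. I move to the electrons. By bond order is meant the Wiberg bond order in the IAO basis, by charge the IAO charge, at B3LYP-D3(BJ)/def2-SVP.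

I check the charges atom by atom. Silicon carries 1.19 e on Si1 at the reactant end of the path, then 1.21 e on Si1 at the transition state. N7 carries -0.43 e on N7 at the reactant end of the path, then -0.35 e on N7 at the transition state. O3 carries -0.50 e on O3 at the reactant end of the path, then -0.54 e on O3 at the transition state.

Next, the bonds at the saddle point. Silicon holds a bond order of 0.42 for Si1-O3 and a bond order of 0.45 for Si1-N7. C2 holds a bond order of 1.53 for N7-C2 and a bond order of 1.30 for C2-O3.

How far has each silicon bond come? Si1-O3 stands at 57% of its change in bond order. Si1-N7 stands at 43% of its change in bond order. On average the two forming and breaking bonds stand at 50% of their change in bond order. The computed saddle point also has a synchronicity of 0.86 at the transition state. As for the look of the saddle point, the blind forecast that the transition state would be central holds: this is a central transition state. The path has a single stage.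

Only the energies remain. I fix the terms for them: unless something else is named, an energy here is a free energy (harmonic, 1 atm) at ωB97M-V/def2-TZVP on geometries from B3LYP-D3(BJ)/def2-SVP in the gas phase, and a barrier is counted from the minimum at the reactant end of the path.

I start with the two ends. The step carries a reaction energy of 1.2 kcal/mol in free energy (harmonic, 1 atm) between the minima at the two ends of the path at ωB97M-V/def2-TZVP//B3LYP-D3(BJ)/def2-SVP in the gas phase.

Now the climb, level by level. The barrier in free energy (harmonic, 1 atm) above the minimum at the reactant end of the path in the gas phase, always with the saddle point and the minima on both sides as optimised at B3LYP-D3(BJ)/def2-SVP, comes to 17.0 kcal/mol at B3LYP-D3(BJ)/def2-SVP, 16.5 kcal/mol at B3LYP-D3(BJ)/def2-TZVP, 18.2 kcal/mol at M06-2X/6-311+G(d,p), 18.4 kcal/mol at ωB97X-D/6-311+G(d,p) and 15.0 kcal/mol at ωB97M-V/def2-TZVP. The blind forecast of 24.0 kcal/mol for the barrier in free energy (harmonic, 1 atm) above the minimum at the reactant end of the path at ωB97M-V/def2-TZVP//B3LYP-D3(BJ)/def2-SVP in the gas phase came out 9.0 kcal/mol too high.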